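`CCc1cnc2c(OC)ccc(C(=O)[NH:2]c3c(Cl)cnc[c:4]3[Br:3])c2c1.[Cu:1]<-1(<-[n]2ccccc2-c2cccc[n]21)[O:5]C`

A: Our organic partner is a secondary amide. Its carbonyl carbon sits on a quinoline with an ethyl and a methoxy group, and its nitrogen, which carries H2, sits on a pyridine ring. That ring holds chlorine on one neighbouring carbon and, on the other, C4, which carries Br3. C4 is the site that concerns us, the place on this ring where copper ends up bound.

B: Here is that aryl bromide with its copper complex, and the product form beside them: `CCc1cnc2c(OC)ccc(C(=O)[NH:2]c3c(Cl)cnc[c:4]3[Br:3])c2c1.[Cu:1]<-1(<-[n]2ccccc2-c2cccc[n]21)[O:5]C>>[Cu:1]<-1([Br:3])([O:5]C)([c:4]2cncc(c2[NH:2]C(=O)c2ccc(c3c2cc(CC)cn3)OC)Cl)<-[n]2c(cccc2)-c2cccc[n]21`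

A: The step is the cleavage of an aryl-halogen bond at a neutral copper complex, an oxidative addition.

B: What sits on the metal, and which atoms move?

A: In the starting complex Cu1 carries bipyridine and methoxide. Both nitrogens of the bipyridine hold Cu1, and O5 links Cu1 to the methyl group. As drawn, Cu1-C4 and Cu1-Br3 form, and C4-Br3 breaks.

B: The neural network potential OrbMol v2 gave both geometries and energies.

A: Do the partners begin as separate molecules, and does the aryl bromide already touch the metal?

B: The two drawn molecules form one complex at the start. The aryl halide is not yet bound to Cu1 at the start, and its approach is part of the climb.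

A: Which spin state was taken?

B: All three points were calculated as singlets. This is one step of the cycle, from a complex treated as already formed.

A: How far does C4-Br3 stretch along the way?

B: C4-Br3 comes to 2.22 Å at the saddle point, against 1.89 Å in the reactant form and 2.90 Å in the product form.

A: And how does Cu1 take hold of those two atoms?

B: Cu1-C4 is 2.07 Å at the saddle point and 1.89 Å in the product form. At the saddle point Cu1-Br3 is 2.40 Å, in the product form 2.31 Å. The angle C4-Cu1-Br3 passes from 59° in the transition state to 87° in the product form.

A: What happens around O5 meanwhile?

B: At the saddle point Cu1-O5 is 1.93 Å, in the product form 1.84 Å. The angle O5-Cu1-C4 goes from 98° at the saddle point to 88° in the product form.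

A: H2 remains on the amide nitrogen in the drawing, but does it keep near O5?

B: The distance H2···O5 is 1.6 Å in the reactant form, 1.7 Å at the transition state and 1.9 Å in the product form.

A: Now the energies. OrbMol v2 aims to copy ωB97M-V/def2-TZVPD, and a small network taught at that level on similar steps corrected the electronic energies.

B: How steep is the way up from the reactant form?

A: The zero is the starting form, with gas-phase electronic energy, where nothing else is named. The step takes a climb of 28.7 kcal/mol in electronic energy to the saddle point, and it takes a barrier of 28.2 kcal/mol in free energy (298 K, one atmosphere, Grimme's treatment of low modes).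

B: Just one starting arrangement and conformer of the partners was followed.

A: Where does the step finish?

B: The end lies 17.3 kcal/mol above the start in electronic energy. The free energy of the step at 298 K comes to 16.8 kcal/mol. The product form faces a return barrier of 11.4 kcal/mol in electronic energy.

A: And the free energies?

B: The thermal terms stem from the uncorrected potential. At the end of this step one nitrogen of the chelating ligand is held only loosely by copper.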